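I begin with what the forecaster could see: the structures, the bonds that change, the level, the medium and the question asked. It could see no number of the calculation. I put the same drawing in front of me: `COc1cccc(-c2ccc[n:9]c2)c1.[CH2:4]1[O:2][O:8]1>>COc1cccc(-c2ccc[n+:9]([O-:2])c2)c1.[CH2:4]=[O:8]`. The step drawn here, read from left to right, is an oxidation of a pyridine at nitrogen to its N-oxide by a dioxirane. Partner A is `COc1cccc(-c2ccc[n:9]c2)c1`, which bears N9, and partner B is `[CH2:4]1[O:2][O:8]1`, which bears O2, C4 and O8.

I read the drawing before anything else. Partner A has two six-membered rings joined by a single bond. One is a benzene ring with a methoxy group. The other is a pyridine ring, and N9 is its nitrogen. Partner B is a three-membered ring of C4, O2 and O8. C4 carries two hydrogens. On the left, N9 has no bond to any oxygen. On the right, O2 sits on N9 alone. N9-O2 forms. O2-O8 breaks. O2-C4 breaks. O8-C4 rises to a double bond, so C4 and O8 leave as formaldehyde. N9 ends with a formal positive charge and O2 with a formal negative one. The methoxy group and the benzene ring stay as drawn on both sides.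

Now I follow the forecaster. The forecaster pictured the lone pair of N9 attacking O2. The forecaster reasoned that the oxygen-oxygen bond was weak and the step strongly exothermic. It concluded that the transition state should be early. The forecaster expected N9-O2 to be still long at that point. O2-C4 should stay close to its value in the intact ring. The forecaster inferred the height of the barrier from the same reasoning. I write those guesses down and turn to the calculation.

The calculation locates a transition state with a single imaginary frequency of 448i cm-1. I take the forming bond next. I find N9-O2 measuring 1.77 Å at the transition state. The forecast of 2.02 Å for N9-O2 is 0.25 Å longer than the calculated value. The path ends with N9-O2 measuring 1.28 Å at the product end of the path.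

Now the ring. It starts with O2-C4 measuring 1.38 Å at the reactant end of the path. Next comes O2-C4 measuring 1.45 Å at the transition state. For this carbon-oxygen bond, the forecast of 1.44 Å for O2-C4 is 0.01 Å shorter than the calculated value and counts as a hit. The oxygen-oxygen bond remains. It starts with O2-O8 measuring 1.49 Å at the reactant end of the path and reaches O2-O8 measuring 1.95 Å at the transition state.

How far has each bond come? I need a measure for that. The bond orders are of Wiberg's kind, in the IAO basis and the charges are IAO charges, at B3LYP-D3(BJ)/def2-SVP. I count an N9-O2 bond order of 0.51 at the transition state, an O2-O8 bond order of 0.44 and an O2-C4 bond order of 0.84. N9-O2 has covered 41% of the way to its product bond order. O2-O8 has covered 56% of the way to its product bond order. O2-C4 has covered 14% of the way to its product bond order. The three forming and breaking bonds have made 37% of their change in bond order on average. The blind forecast that the transition state would be early holds: the transition state is early. On the sequence of events, along the path O2-O8 changes before O2-C4. Along the path the bonds change in one stage.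

Which way does the charge flow? Partner A has given up 0.49 e of charge at the transition state, and partner B has taken up 0.49 e of charge at the transition state. N9 starts with a charge of -0.28 e on N9 at the reactant end of the path and reaches a charge of 0.00 e on N9 at the transition state. O8 starts with a charge of -0.23 e on O8 at the reactant end of the path and reaches a charge of -0.49 e on O8 at the transition state.

Now the cost. Unless something else is named, an energy here is an electronic energy at ωB97M-V/def2-TZVP on geometries from B3LYP-D3(BJ)/def2-SVP in the gas phase and a barrier is counted from the separated molecules. What does each partner pay to reach its shape? The electronic distortion energy of partner A at B3LYP-D3(BJ)/def2-SVP in the gas phase, 1.7 kcal/mol, is smaller than that of partner B, 32.9 kcal/mol. The 1.7 kcal/mol of electronic energy to distort partner A, the 32.9 kcal/mol of electronic energy to distort partner B and the electronic interaction energy of -25.2 kcal/mol between them add up to the barrier of 9.4 kcal/mol in electronic energy above the separated molecules at B3LYP-D3(BJ)/def2-SVP in the gas phase. I step back to the two ends of the reaction. Across the step the calculation has a reaction energy that comes to -27.6 kcal/mol between the separate, relaxed molecules of the two sides, in electronic energy at ωB97M-V/def2-TZVP//B3LYP-D3(BJ)/def2-SVP in the gas phase. One number remains. The step comes with a barrier of 20.2 kcal/mol above the separated molecules, in electronic energy at ωB97M-V/def2-TZVP//B3LYP-D3(BJ)/def2-SVP in the gas phase. The blind forecast of 10.0 kcal/mol for the barrier in electronic energy above the separated molecules at ωB97M-V/def2-TZVP//B3LYP-D3(BJ)/def2-SVP in the gas phase lies 10.2 kcal/mol under the calculated value.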